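The acetyl member: `C/[N+:3]([CH2-:7])=[CH:9]\[C:8](C)=O.Br[C:1]#[CH:2]>>C[N:3]1[CH2:7][CH:2]=[C:1](Br)[C@@H:9]1[C:8](C)=O`

The isopropyl member: `CC(C)/[CH:9]=[N+:3](\C)[CH2-:7].Br[C:1]#[CH:2]>>CC(C)[C@@H:9]1[N:3](C)[CH2:7][CH:2]=[C:1]1Br`

One class holds both reactions shown: taken from left to right as drawn, either one is a 1,3-dipolar cycloaddition of an azomethine ylide to an alkyne.

The two reactions differ in one group: the acetyl member carries an acetyl group on C9, and the isopropyl member carries an isopropyl group on C9. On the left-hand side of each stand two molecules. One is the azomethine ylide, a chain of C7, N3 and C9, with a methylene end at C7 bearing the formal minus charge, a formal plus charge on N3, a methyl group on N3 and a double bond from N3 to C9. The other is the alkyne, with bromine on C1 and hydrogen on C2. On the right-hand side of each stands one neutral molecule, a five-membered ring of N3, C7, C2, C1 and C9. The right-hand side has two bonds that the left-hand side lacks: C9-C1 forms and C7-C2 forms. No pair of atoms bonded on the left is unbonded on the right. C1-C2, a triple bond on the left, is a double bond on the right, and N3 has only single bonds on the right. The changed group sits directly on C9 on both sides, on an atom that takes one of the new bonds: in the acetyl member it is attached through C8, its carbonyl carbon, and in the isopropyl member through the carbon that bears its two methyl groups.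

The same structures, those optimised in the gas phase, are used in both media; the reaction energies compared are electronic ones, from the single level B3LYP-D3(BJ)/def2-SVP; for both members the reaction energy is taken between the separate, relaxed molecules of the two sides, right-hand side less left-hand side; two reaction energies within 1.0 kcal/mol of each other are too close to call; otherwise the more negative one is named as the lower.

The reaction energies in the gas phase are -77.5 kcal/mol (the acetyl member) and -97.7 kcal/mol (the isopropyl member); the two differ by 20.2 kcal/mol, with the isopropyl member the lower.

The acetyl member's reaction energy in a conductor-like polarizable continuum model of toluene amounts to -75.2 kcal/mol, the isopropyl member's to -96.0 kcal/mol; the isopropyl member's reaction energy is the lower of the two, by 20.8 kcal/mol.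

The difference, the isopropyl member's reaction energy less the acetyl member's, is what a formal exchange would cost or give: the isopropyl member's reaction forwards together with the acetyl member's backwards.

The shifts from the gas phase to the conductor-like model of toluene are +2.3 kcal/mol (the acetyl member) and +1.7 kcal/mol (the isopropyl member); the difference reads -20.2 kcal/mol in the gas phase and -20.8 kcal/mol in the conductor-like model of toluene and so changes by 0.6 kcal/mol.

For 545 pairs from 374 reactions of the class, the median shift of a reaction energy is 2.3 kcal/mol in size, the median change of a difference 0.4 kcal/mol; eight in ten differences change by 0.8 kcal/mol or less; of 468 pairs with a lower member in the gas phase, that member is still the lower in the conductor-like model of toluene in 462, the other one in none, and the call is too close in 6; this pair is part of that count.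

If the pair is a new one of this class, carry the difference in the gas phase over unchanged; eight times out of ten the difference in the conductor-like model of toluene lies within 0.8 kcal/mol of that; in 462 of the 468 ranked pairs the lower member stays the same; the 0.4 kcal/mol of a difference compares with 2.3 kcal/mol for a reaction energy on its own: at least double; whether the continuum model is right in itself, these counts do not say.

The rule, applied to this pair, misses by 0.6 kcal/mol, within the 0.8 kcal/mol allowed; the ranking is the same both times: the isopropyl member lies lower in the gas phase and in the conductor-like model of toluene.

How often such an estimate holds was counted on some computed cases of the class; for further cases it may hold less often.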